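In `C/[N:6]=[NH+:2]\[C-:8](C)C.[CH4:3]>>C[NH:6][NH:2][C:8](C)(C)[CH3:3]`, the bonds to be made are C8-C3 and N6-H3, and the bond to be broken is C3-H3. The class of this step gathers steps that start from two molecules, drawn from a public data set and recomputed alike, in each of which, as here, a carbon-carbon bond forms, a hydrogen-nitrogen bond forms, a carbon-hydrogen bond breaks and a nitrogen-nitrogen double bond becomes a single bond. The sorting looks at the changing bonds and at which of them share an atom, at nothing beyond in the molecules; the members hold up to 9 non-hydrogen atoms. The first reactant, `C/[N:6]=[NH+:2]\[C-:8](C)C`, is neutral overall and carries two formal charges on a chain of three atoms, N6, N2 and C8. N6 bears a methyl group and is joined to N2 by the double bond. N2 bears one hydrogen and the formal positive charge, and a single bond links it to C8. C8 bears two methyl groups and the formal negative charge. The second reactant, `[CH4:3]`, is methane: C3 is its carbon, bonded to four hydrogens, and H3 is one of them. H3 passes from C3 to N6, and C3 itself, with its three remaining hydrogens, attaches to C8 as a methyl group. The product, `C[NH:6][NH:2][C:8](C)(C)[CH3:3]`, is free of formal charges: N6 now bears the former H3 as well as its methyl group, a single bond joins it to N2, and C8 now bears three methyl groups, which form a tert-butyl group on N2. Electronic energies in the gas phase, barriers from the separated molecules; both levels on geometries from B3LYP-D3(BJ)/def2-SVP. From M06-2X/def2-TZVP to ωB97M-V/def2-TZVP this step's barrier goes from 40.1 kcal/mol to 38.7 kcal/mol: by -1.4 kcal/mol. The class's own record, 44 steps computed alike: a median move of -0.9 kcal/mol, eight of ten from -1.4 kcal/mol to -0.1 kcal/mol: this step lies at the lower edge of that span. Take the barrier at M06-2X/def2-TZVP of a next step computed alike and add the median of its class; the barrier at ωB97M-V/def2-TZVP should lie within 0.8 kcal/mol of that: eight of ten or more of the counted steps lay inside. If nothing is added, this step's barrier at M06-2X/def2-TZVP is 1.4 kcal/mol off the one at ωB97M-V/def2-TZVP; adding the median gives 39.2 kcal/mol and leaves 0.5 kcal/mol: within the allowance. This step belongs to the 44 steps counted.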